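Faced with `COC(=O)[C@@:7]12C[C@@H](c3cccs3)[C@@H:3]([CH:4]=[CH:6]1)[O:2][C:9]2=O>>COC(=O)[C:7]1=[CH:6][CH:4]=[CH:3][C@H](c2cccs2)C1.O=[C:9]=[O:2]`, the forecaster reasoned that the bridge of C9 and O2 would leave as carbon dioxide. The step drawn here, read from left to right, is a retro-Diels-Alder loss of carbon dioxide from the bicyclic adduct of a 2-pyrone and an alkene.

What can be read from the drawing alone? C7-C9 and C3-O2 break. O2-C9 rises to a double bond, C7-C6 rises to a double bond, C4-C3 rises to a double bond, and C6-C4 drops to a single bond. C7 carries the ester group, and C3 carries O2 and is joined to C4. The drawing names the bonds, yet it gives no length and no height. Those are the things a sceptic has to ask for, and each needs its own answer.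

What might the two breaking bonds look like at the saddle point? The forecaster reasoned that the ester group should stabilise negative or radical character on C7 as C7-C9 stretches. It reasoned that the allyl system should stabilise positive character on C3. The forecaster concluded that C7-C9 would be stretched more than C3-O2. What of the height? The forecaster expected the ester to delocalise charge at C7 and to keep the barrier in check. Where on the path would the saddle point lie? It thought carbon dioxide a very stable fragment and expected a large driving force. The forecaster argued that a strongly downhill step with bonds partly broken should place the transition state roughly midway.

Energy is the next thing to pin down, and its terms have to be fixed first. Energies are given in electronic energy at ωB97M-V/def2-TZVP//B3LYP-D3(BJ)/def2-SVP in the gas phase, unless something else is named, and a barrier is counted from the reactant at its lowest located minimum. How do the two sides of the step compare? The calculation arrives at a reaction energy in electronic energy between the separate, relaxed molecules of the two sides at ωB97M-V/def2-TZVP//B3LYP-D3(BJ)/def2-SVP in the gas phase that comes to -5.6 kcal/mol.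

What does a continuum medium do to the climb? Going from the gas phase to a conductor-like polarizable continuum model of acetonitrile at B3LYP-D3(BJ)/def2-SVP, in electronic energy, lowers the barrier, counted from the reactant at its lowest located minimum, by 1.6 kcal/mol. Going from the gas phase to a conductor-like polarizable continuum model of toluene at B3LYP-D3(BJ)/def2-SVP, in electronic energy, moves the barrier, counted from the reactant at its lowest located minimum, by 0.8 kcal/mol, which counts as about the same. And how much does the height depend on the method? On the geometries optimised at B3LYP-D3(BJ)/def2-SVP, the saddle point's and those of the minima on both sides, the barrier in electronic energy above the reactant at its lowest located minimum in the gas phase comes to 29.1 kcal/mol at B3LYP-D3(BJ)/def2-SVP, 28.4 kcal/mol at B3LYP/6-31G(d), 32.8 kcal/mol at PBE0-D3(BJ)/def2-TZVP, 36.3 kcal/mol at ωB97X-D/def2-SVP and 36.0 kcal/mol at ωB97M-V/def2-TZVP. The blind forecast of 28.0 kcal/mol for the barrier in electronic energy above the reactant at its lowest located minimum at ωB97M-V/def2-TZVP//B3LYP-D3(BJ)/def2-SVP in the gas phase was 8.0 kcal/mol too low.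

Now the geometry, one bond at a time. How far has the carbon-carbon bond of the bridge stretched? The optimised structures have C7-C9 at 1.54 Å at the reactant end of the path and C7-C9 at 1.84 Å at the transition state. The forecast of 2.35 Å for C7-C9 was 0.51 Å too long. And the carbon-oxygen bond on the other side of the bridge? Its two values are C3-O2 at 1.45 Å at the reactant end of the path and C3-O2 at 2.14 Å at the transition state. The forecast of 2.10 Å for C3-O2 was 0.04 Å too short, which counts as a hit. The forecast that C7-C9 would be stretched more than C3-O2 does not hold.

Lengths alone leave open how much of each bond has gone, so a second measure is needed. By bond order is meant the Wiberg bond order in the IAO basis, by charge the IAO charge, at B3LYP-D3(BJ)/def2-SVP. The computed saddle point carries C7-C9 with a bond order of 0.54 at the transition state and C3-O2 with a bond order of 0.28. Next to them stand C7-C6 with a bond order of 1.23, C4-C3 with a bond order of 1.40 and O2-C9 with a bond order of 1.52, and the ring also holds C6-C4 with a bond order of 1.48.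

What of the two atoms that leave as carbon dioxide? The calculation assigns a charge of -0.33 e on O2 at the reactant end of the path and a charge of 0.52 e on C9. The transition state then carries a charge of -0.43 e on O2 at the transition state and a charge of 0.53 e on C9.

One question remains: where on the path does this structure stand? The path has a single stage. Along the path C3-O2 changes before C7-C9. C7-C9 stands at 40% of its change in bond order at the transition state, and C3-O2 stands at 69% of its change in bond order. On average the two breaking bonds stand at 54% of their change in bond order. The two breaking bonds show a synchronicity of 0.73 at the transition state. The blind forecast that the transition state would be central holds: the transition state is central.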